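The case under discussion is this structure: `C[O:7][c:8]1ccc[cH:1][c:10]1-[c:9]1[cH:2]nc(N)n[c:11]1-[c:4]1cccc[cH:3]1`. From the methyl group the drawing runs through O7 to C8 of a benzene ring, then on to C10 of that ring, which is bonded to C9 of a pyrimidine ring bearing an amino group and, at C11, a phenyl ring. The moving part is C10-C9. No bond forms or breaks: this is a biaryl-type turn through the plane. Around C10-C9, C11 bears an aryl ring, C2 bears a hydrogen, C8 bears a methoxy group and C1 bears a hydrogen. Going through the plane brings C8 past C2 and C1 past C11. A neural network potential named OrbMol v2 provided both geometries and energies.

Working from the drawing and the motion alone, the forecaster took this for a doubly ortho-substituted biaryl and placed the start strongly twisted, with the phenyl turned well out of the pyrimidine plane and perhaps lying face-on to the anisole ring for some dispersion stabilisation. Of the passages open to the molecule, the one in view seemed the easier, as the large groups never met. H2, next to ring nitrogen, looked somewhat acidic, which made its contact with O7 mild and perhaps slightly attractive, with the methyl pointing away. The costly contact was judged to be H1 against the phenyl, which could stand on edge yet still press its ipso carbon on H1. The forecaster expected the rings to bend and the central bond to stretch in relief. Lost conjugation in the twisted start was thought to return a little energy in the flat form, though strain was held to dominate. One mild and one moderate clash, taken together, set the forecast barrier.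

The calculation then followed the turn from one end to the other. The angle between the two ring planes goes from about 60° at the outset to 5° at the top and to about 60° at the finish. The guess for the twist at the start, 62°, lay about 2° too wide. At the top the torsion angle C8-C10-C9-C11 comes to 173°. The contacts on each edge read as follows. At the top, where C8 meets C2, O7···H2 is down to 1.98 Å, and on the edge where C1 faces C11, the closest contact at the top is H1···C4 at 2.16 Å. The geometry at the moving bond gives the remaining detail. C10-C9 passes from 1.48 Å through 1.50 Å at the top to 1.48 Å, and the angle C10-C9-C2 reads 122° at the top, against 120° at the outset and 120° at the finish. A turn about C11-C4 comes with the motion. The measure is gas-phase electronic energy, from the first minimum. The path carries a 12.7 kcal/mol barrier. The path was traced from one starting conformer. For the barrier the guess was 12.0 kcal/mol, 0.7 kcal/mol too low. The potential imitates ωB97M-V in def2-TZVPD. End minus start is 0.1 kcal/mol, too little to call one the lower. The passage with C8 facing C11 was not computed.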